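Look at what sits on the reacting atoms in the reaction as drawn: `CO[B:2](OC)[CH2:1]/[CH:9]=[CH:5]/C.[CH2:7]=[O:8]>>CO[B:2](OC)[O:8][CH2:7][C@H:5](C)[CH:9]=[CH2:1]`. The step drawn here, read from left to right, is an allylboration of an aldehyde. The boron compound `CO[B:2](OC)[CH2:1]/[CH:9]=[CH:5]/C` is a boronic ester. Its boron, B2, carries two methoxy groups and the methylene carbon C1. Along the chain from C1 stands C9, which bears one hydrogen and is double-bonded to C5, and C5 bears one hydrogen and a methyl group. The double bond is drawn trans, with C1 and the methyl group on opposite sides of it. The partner `[CH2:7]=[O:8]` is formaldehyde: C7 bears two hydrogens and is double-bonded to O8, and O8 bears nothing else.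

Two bonds form and one breaks. The new bond C5-C7 joins the methyl-bearing carbon of the chain to the carbon of the aldehyde. The new bond B2-O8 joins boron to the aldehyde oxygen, and C1-B2 breaks. In the chain, C5-C9 drops to a single bond and C9-C1 rises to a double bond. In the aldehyde, O8-C7 drops to a single bond. At the saddle point the reacting atoms B2, C1, C9, C5, C7 and O8 form a ring of six atoms, a chair. The product `CO[B:2](OC)[O:8][CH2:7][C@H:5](C)[CH:9]=[CH2:1]` is a borate ester: B2 now bears three oxygens, C5 is a stereocentre with a hydrogen, a methyl group, the vinyl group C9-C1 and the methylene C7, and C1 is a terminal methylene.

On geometries from B3LYP-D3(BJ)/def2-SVP throughout: electronic energies in the gas phase, with barriers from the complex of the two partners. Counted from the separated molecules this step's barrier at B3LYP-D3(BJ)/def2-SVP is negative, -2.7 kcal/mol: the two first bind to a complex 9.0 kcal/mol below them, and the saddle point still lies below where they started; so the barriers here count from that complex. One caution: in a basis of this size each partner borrows the other's basis functions once the two are close, which lowers the complex and the transition state by a few kcal/mol against the separated molecules (basis-set superposition). Between B3LYP-D3(BJ)/def2-SVP and B3LYP-D3(BJ)/def2-TZVP this step's barrier moves by +2.4 kcal/mol: from 6.3 kcal/mol to 8.7 kcal/mol. The 112 steps of its class computed alike show +3.2 kcal/mol in the median for that change, eight of ten between +2.5 kcal/mol and +3.6 kcal/mol: this step lies under the lower end of that span. Add the class's median to a barrier at B3LYP-D3(BJ)/def2-SVP: in eight of ten or more of these steps the sum lay within 0.7 kcal/mol of the barrier at B3LYP-D3(BJ)/def2-TZVP; on a next step of the class allow for as much. On this step itself 6.3 kcal/mol with the median added gives 9.5 kcal/mol, 0.8 kcal/mol from the 8.7 kcal/mol at B3LYP-D3(BJ)/def2-TZVP: outside that allowance; without the median added the miss is 2.4 kcal/mol; this step is one of the 112 steps counted.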